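Notes to self, for later. The forecaster could see the two structures, the bonds that change, the level and the medium, and it could see no number from the calculation. This is the reaction it had in front of it: `c1ccccc1[C@@H]1[N:4](Cc2ccccc2)Cc2c(ccc(O)c2)N1C.[CH2:2]([Br:8])C=C>>C=C[CH2:2][N@+:4]1(Cc2ccccc2)Cc2cc(O)ccc2N(C)[C@@H]1c1ccccc1.[Br-:8]`. What happens here is an SN2 attack on an alkyl halide by a tertiary amine.

Reading the drawing myself: the substrate has a six-membered ring fused to a benzene ring that bears the hydroxyl group. N4 belongs to that six-membered ring and bears a benzyl group. C2 is the methylene of the allyl bromide and carries Br8. N4-C2 forms and C2-Br8 breaks. On the right stand a cation, with the positive formal charge on N4, and bromide.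

The forecaster reasoned that turning two neutral partners into an ion pair should be costly. It reasoned that only the attraction between the developing cation and the departing bromide would help with that. The vinyl group beside C2 and bromide as a good leaving group were expected to help somewhat. But the forecaster expected the phenyl-bearing carbon beside the lone pair of N4 to get in the way. It thought the neighbouring ring nitrogen would also reduce the nucleophilicity of N4 a little. That should keep N4-C2 slightly longer at the transition state than with a simple amine. The transition state should be fairly late, with C2-Br8 well stretched. The forecaster guessed one figure for the barrier and one length for each changing bond.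

Now to the calculation. OrbMol v2 (a neural network potential) provided both energies and geometries. Gas-phase free energy (Grimme's treatment of low modes, at 298 K and 1 atm) is meant, counted from the partners' complex, except where stated. Taking the height of the step, the calculation yields a barrier of 33.8 kcal/mol, and the blind guess of 26.0 kcal/mol for the barrier was 7.8 kcal/mol too low. The path started from a single initial conformer.

Bond orders (Wiberg) and charges come from GFN2-xTB. The geometry around C2 comes next, with an angle N4-C2-Br8 of 159° in the transition state.

For the forming bond, the product shows N4-C2 at 1.53 Å at the path's end. The saddle point has a bond order of 0.38 for N4-C2 at the saddle point and an N4-C2 distance of 1.97 Å at the saddle point. The forecast of 2.12 Å for N4-C2 ended up 0.15 Å too long.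

Over on the bond to bromine, the reactant shows a C2-Br8 length of 1.96 Å in the path's first minimum. The picture at the transition state holds a bond order of 0.40 for C2-Br8 at the saddle point and a C2-Br8 distance of 2.64 Å at the saddle point. The guess of 2.50 Å for C2-Br8 ended up 0.14 Å too short. The potential mimics ωB97M-V with def2-TZVPD.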